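`COC(=O)[C:10]1=[C:8](c2ccco2)[N:5](C)[C:2](=[O:1])[C:6]1=[O:9]>>COC(=O)[C:10](/[C:8](c1ccco1)=[N:5]/C)=[C:6]=[O:9].[C-:2]#[O+:1]`

`COC(=O)[C:10]1=[C:8](C(F)(F)F)[N:5](C)[C:2](=[O:1])[C:6]1=O>>COC(=O)[C:10](/[C:8](C(F)(F)F)=[N:5]/C)=[C:6]=O.[C-:2]#[O+:1]`

Each of the two reactions drawn here, read from left to right, is a loss of carbon monoxide from a pyrrole-2,3-dione to an imidoylketene.

One swap between the two structures: the group on C8 is a 2-furyl ring in the 2-furyl member and a trifluoromethyl group in the trifluoromethyl member. Everything else in the drawings is the same, so these notes cover both at once. The starting molecule is a five-membered ring of four carbons and one nitrogen. Going round it: C10, C8, N5, C2, C6, then back to C10. N5 carries a methyl group, C10 a methyl ester, C2 the carbonyl oxygen O1, and C6 a carbonyl oxygen of its own. C10-C8 is the ring's double bond.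

Two bonds break: N5-C2 and C2-C6. No new bond forms between separate atoms. C2 leaves with O1 as carbon monoxide, C2-O1 rises to a triple bond, and the ring is open. In the remaining chain, N5-C8 rises to a double bond, C10-C8 drops to a single bond, and C6-C10 rises to a double bond. The products are carbon monoxide and an open-chain ketene: C6 is the central ketene carbon, C10 bears the ester, and C8 is now an imine carbon bonded to the methyl-bearing N5.

The changed group sits on C8. That atom belongs to neither breaking bond, but it is bonded directly to N5, one end of N5-C2, and both of its ring bonds change order as drawn.

The barriers are told at B3LYP-D3(BJ)/def2-SVP, in the gas phase, all of them; no lower barrier is named where the two lie within 1.0 kcal/mol; both kinds of energy are asked on one set of geometries, optimised at B3LYP-D3(BJ)/def2-SVP, with the harmonic frequencies from there; for either member a barrier is the height above the reactant at its lowest located minimum; zero-point-corrected means that the zero-point energy of the harmonic vibrations is added to the electronic energy.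

In electronic energy the calculation gives 48.8 kcal/mol for the 2-furyl member and 43.3 kcal/mol for the trifluoromethyl member: the two lie 5.5 kcal/mol apart, and the trifluoromethyl member has the lower barrier.

In the zero-point-corrected energy one finds a barrier of 45.3 kcal/mol for the 2-furyl member and of 40.1 kcal/mol for the trifluoromethyl member: the two lie 5.2 kcal/mol apart, and the trifluoromethyl member has the lower barrier.

The 2-furyl member's barrier moves by -3.5 kcal/mol from electronic energy to the zero-point-corrected energy, the trifluoromethyl member's by -3.2 kcal/mol; the gap, the trifluoromethyl member's barrier less the 2-furyl member's, goes from -5.5 kcal/mol to -5.2 kcal/mol: a move of 0.3 kcal/mol.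

Among 202 counted pairs that 139 reactions of the class form, barriers move by 3.4 kcal/mol in the median, gaps by 0.1 kcal/mol, each taken without its sign; in eight of ten pairs the gap moves by 0.2 kcal/mol at most; 139 of the pairs have a gap that is called in electronic energy: in the zero-point-corrected energy the order is kept in 138 of these, turned round in none and too close to call in 1; the count holds this pair too.

When a further pair of the class is taken up, what the gap is in electronic energy serves as the estimate in the zero-point-corrected energy, and 0.2 kcal/mol is what eight of ten keep within; a barrier by itself moves by 3.4 kcal/mol in the median, at least twice as far as a gap (0.1 kcal/mol); what is counted is how the change of the kind of energy carries through a pair, not the error of the harmonic treatment.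

This pair's own move of the gap, 0.3 kcal/mol, lies beyond the 0.2 kcal/mol of eight in ten; and the order stands: the lower barrier is the trifluoromethyl member's in electronic energy and in the zero-point-corrected energy.

How often such an estimate holds was counted on some computed cases of the class; for further cases it may hold less often.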